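How far along its path does the saddle point of this step lie, and does it stand where the others of its class stand?

Begin at the reactant end of the path, before any bond has started to change, where the molecule is `C[N:1]([SiH3:4])[C:8](c1cccnc1)=[O:5]`. Read it atom by atom. N1 has three neighbours: a methyl group, the silicon atom Si4 and the carbonyl carbon C8. Si4 is a silyl silicon, with three hydrogens and N1 as its neighbours. C8 has a double bond to O5, a single bond to N1, and a single bond to a carbon of a pyridine ring. That ring has six atoms, one of them a nitrogen. The ring carbon joined to C8 stands one ring carbon away from that ring nitrogen. O5 has C8 as its one neighbour and carries no group of its own. The reactant is therefore an amide with a methyl group and a silyl group on its nitrogen.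

Now go to the other end of the path, where the molecule is `C/[N:1]=[C:8](\c1cccnc1)[O:5][SiH3:4]`. Here Si4 is bonded to O5, and N1 has the methyl group and C8 as its neighbours.

As drawn, from left to right, this step is a 1,3-shift of a silyl group from nitrogen to oxygen.

Let us go through what changes between the two drawings. Si4-N1 breaks and Si4-O5 forms: one bond is lost and one new bond is made. In the same step, N1-C8 rises to a double bond and C8-O5 drops to a single bond. Now look at what stays. The methyl group remains on N1, the three hydrogens remain on Si4, and the pyridine ring remains on C8. C8 also keeps all three of its neighbours, N1, O5 and the ring carbon, from one end of the path to the other. Si4 is the one atom that changes its partner: it begins on N1, one of the two atoms attached to C8 that are the ends of the shift, and it finishes on O5, the other. Your question therefore comes down to two bonds, Si4-N1 and Si4-O5: what do they look like at the saddle point, and how does this step compare with the rest of its class?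

At B3LYP-D3(BJ)/def2-SVP in the gas phase: electronic energies, counted from the minimum at the reactant end of the path; a bond's progress is the share made of its change in Wiberg bond order between the path's two ends. 12.0 kcal/mol is the barrier, +4.7 kcal/mol the reaction energy. The saddle point has Si4-O5 at 1.92 Å (bond order 0.46) and Si4-N1 at 2.02 Å (bond order 0.47). There the two forming and breaking bonds have come 53% of their way on the mean; in its class, 162 steps computed alike, the median is 52% and eight of ten lie between 48% and 54%: this step lies at the upper edge of that span, within a point of its end. These steps split at their median reaction energy, +4.6 kcal/mol: the less uphill half has its saddle points at a median of 50%, the other half at 53%: 3 points apart, the less uphill half the less far along, but step by step the tie is weak (a correlation of +0.47 between reaction energy and progress; under +0.50): in this class the two halves do not part clearly; this step is of the more uphill half. Its class beside two others computed alike, in the order of their median reaction energies; each gives that median and the median of how far the bonds have come at the saddle points: 238 steps of the kind a hydride shift from boron to carbon in the Lewis adduct of a borane and a carbonyl compound: -37.7 kcal/mol, 9%; 617 steps of the kind a hetero-Diels-Alder reaction of a diene with a heterodienophile: -15.4 kcal/mol, 43%; this step's own class, 162 steps: +4.6 kcal/mol, 52%. A next step of this step's class has 4 points to allow for around the class's median: eight of ten or more of its steps keep within that.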